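How high is the barrier of this step, and which number do I quote?

In `CC(=O)/[CH:1]=[N+:6](/C)[O-:8].CO/[CH:3]=[CH:2]/C#N>>CO[C@@H:3]1[O:8][N:6](C)[C@H:1](C(C)=O)[C@H:2]1C#N`, C1 carries an acetyl group and a double bond to N6, and N6 carries a methyl group and O8. On the other partner, C3 carries a methoxy group, C2 carries a cyano group, and a double bond joins them. Two bonds form, C1-C2 and O8-C3, so a five-membered ring closes through C1, C2, C3, O8 and N6.

The step drawn here, read from left to right, is a 1,3-dipolar cycloaddition of a nitrone to an alkene.

Before any number, think about what the structures suggest. The forecaster reasoned that the acetyl group makes the nitrone electron-poor and that the methoxy group raises the alkene's occupied orbital. It reasoned that this match should keep the barrier down. Both partners would lose conjugation on the way to the transition state, and that should push the barrier up. Two new sigma bonds in place of two pi bonds should make the step strongly exothermic. The forecaster reasoned that lost conjugation and the substituted five-membered ring would take back part of that gain.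

Now for the numbers, on the endo transition state, with the acetyl carbonyl s-trans to the C1-N6 double bond. Here the level is ωB97M-V/def2-TZVP//B3LYP-D3(BJ)/def2-SVP in the gas phase, energies are told in electronic energy and a barrier is measured from the separated molecules, save where something else is named. On that footing the calculation gives a barrier of 9.3 kcal/mol above the separated molecules, in electronic energy at ωB97M-V/def2-TZVP//B3LYP-D3(BJ)/def2-SVP in the gas phase. The blind forecast of 14.0 kcal/mol for the barrier in electronic energy above the separated molecules at ωB97M-V/def2-TZVP//B3LYP-D3(BJ)/def2-SVP in the gas phase was 4.7 kcal/mol too high.

That is one number among several for the same saddle point. Next in line comes a barrier of 10.1 kcal/mol above the separated molecules, in electronic energy with zero-point energy at ωB97M-V/def2-TZVP//B3LYP-D3(BJ)/def2-SVP in the gas phase. After it stands a barrier of 9.6 kcal/mol above the separated molecules, in enthalpy at ωB97M-V/def2-TZVP//B3LYP-D3(BJ)/def2-SVP in the gas phase.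

The free energy of activation is the free-energy difference between the transition state and the starting point, the quantity that enters the rate of the step at a given temperature and standard state. For that quantity the calculation reports a barrier of 23.3 kcal/mol above the separated molecules, in free energy (harmonic, 1 atm) at ωB97M-V/def2-TZVP//B3LYP-D3(BJ)/def2-SVP in the gas phase. The treatment of the low modes brings a barrier of 23.9 kcal/mol above the separated molecules, in free energy (low modes after Grimme, 1 atm) at ωB97M-V/def2-TZVP//B3LYP-D3(BJ)/def2-SVP in the gas phase. The choice of standard state then brings a barrier of 22.0 kcal/mol above the separated molecules, in free energy (low modes after Grimme, 1 M) at ωB97M-V/def2-TZVP//B3LYP-D3(BJ)/def2-SVP in the gas phase. Its harmonic counterpart is a barrier of 21.5 kcal/mol above the separated molecules, in free energy (harmonic, 1 M) at ωB97M-V/def2-TZVP//B3LYP-D3(BJ)/def2-SVP in the gas phase.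

Then ask where the count begins. The two partners also form a complex at the reactant end of the path, and that minimum is a second starting point. Counted from the complex of the two partners the barrier in electronic energy at B3LYP-D3(BJ)/def2-SVP in the gas phase is 10.3 kcal/mol higher than counted from the separated molecules. The depth of the complex is no sharp number here: in a double-zeta basis close partners borrow each other's basis functions, and that lowers both the complex and the transition state by a few kcal/mol against the separated molecules. The climb from that complex comes out as a barrier of 17.5 kcal/mol above the complex of the two partners, in electronic energy at ωB97M-V/def2-TZVP//B3LYP-D3(BJ)/def2-SVP in the gas phase. The same zero also carries a barrier of 19.3 kcal/mol above the complex of the two partners, in free energy (low modes after Grimme, 1 M) at ωB97M-V/def2-TZVP//B3LYP-D3(BJ)/def2-SVP in the gas phase.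

Last, look at where the step leads. The path has a -24.5 kcal/mol reaction energy between the minima at the two ends of the path, in electronic energy at ωB97M-V/def2-TZVP//B3LYP-D3(BJ)/def2-SVP in the gas phase. It also has a -15.0 kcal/mol reaction energy between the minima at the two ends of the path, in electronic energy at B3LYP-D3(BJ)/def2-SVP in the gas phase. The two sides have a -32.6 kcal/mol reaction energy between the separate, relaxed molecules of the two sides, in electronic energy at ωB97M-V/def2-TZVP//B3LYP-D3(BJ)/def2-SVP in the gas phase. For the end of the step, the blind forecast of -23.0 kcal/mol for the reaction energy in electronic energy between the separate, relaxed molecules of the two sides at ωB97M-V/def2-TZVP//B3LYP-D3(BJ)/def2-SVP in the gas phase was 9.6 kcal/mol too high.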